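`CC(=O)N[CH2:7][CH2:6][Se@@:5](C)=[O:9]`

Both reactants carry a selenium atom, Se5, with a methyl group and the oxygen O9 on it, and a chain that runs from Se5 through C6 to C7. The acetamido member is drawn as `CC(=O)N[CH2:7][CH2:6][Se@@:5](C)=[O:9]>>CC(=O)N[CH:7]=[CH2:6].C[Se:5][OH:9]`. The 3-cyanophenyl member is drawn as `C[Se@@:5](=[O:9])[CH2:6][CH2:7]c1cccc(C#N)c1>>C[Se:5][OH:9].N#Cc1cccc([CH:7]=[CH2:6])c1`. C6 bears two hydrogens in both. C7 bears H7, a second hydrogen and the varied group: the nitrogen of the acetamido group in one member, a phenyl ring with a cyano group in the other.

What must happen to these atoms? H7 moves from C7 to O9. H7-O9 forms, H7-C7 breaks and C6-Se5 breaks, while C7-C6 rises to a double bond and Se5-O9 drops to a single bond. The one change in the structure stands directly on C7, an atom that loses its bond to H7. What does that change do to the barrier, and what differs at the transition state?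

Start with the barrier. Energies are given in electronic energy at ωB97M-V/def2-TZVP//B3LYP-D3(BJ)/def2-SVP in the gas phase, unless something else is named, and a barrier is counted from the reactant at its lowest located minimum. In the calculation, from the acetamido member to the 3-cyanophenyl member the barrier in electronic energy above the reactant at its lowest located minimum at ωB97M-V/def2-TZVP//B3LYP-D3(BJ)/def2-SVP in the gas phase goes down by 5.9 kcal/mol, from 30.0 kcal/mol to 24.1 kcal/mol. How far does this hang on the level? The barrier in electronic energy above the reactant at its lowest located minimum at B3LYP-D3(BJ)/def2-SVP in the gas phase for the acetamido member, 22.0 kcal/mol, is higher than that for the 3-cyanophenyl member, 17.9 kcal/mol.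

Now the transition states, and with them the bonds. Charges are IAO charges and bond orders are Wiberg bond orders in the IAO basis, at B3LYP-D3(BJ)/def2-SVP. The group stands on C7. The bond to ask about is H7-C7, with H7-O9 as its partner in the transfer of H7. How do these two compare in each member? At the transition state of the acetamido member, H7-C7 and H7-O9 are about equally far along, and at the transition state of the 3-cyanophenyl member, H7-C7 and H7-O9 are about equally far along.

Where does C6-Se5 stand in the 3-cyanophenyl member? In the computed structure, at the transition state of the 3-cyanophenyl member, H7-C7 is further along than C6-Se5.

How evenly do the bonds change in the two members? The synchronicity at the transition state of the 3-cyanophenyl member, 0.89, is smaller than that at the transition state of the acetamido member, 0.96. Along the path, the transition state is central in both members. And the overall progress of the bonds, with the charges on H7, C6 and O9? The two members are about the same in the mean share of their change in bond order that the three forming and breaking bonds have made, the charge on H7, the charge on C6 and the charge on O9, all at the transition state.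

What charge sits on C7, the atom that bears the group? The charge on C7 at the transition state of the 3-cyanophenyl member, -0.30 e, is more negative than that at the transition state of the acetamido member, -0.19 e.

Where does the step end? C7 and C6 finish as a carbon-carbon double bond that carries the group, beside the selenium compound `C[Se]O`. The reaction energy in electronic energy between the separate, relaxed molecules of the two sides at ωB97M-V/def2-TZVP//B3LYP-D3(BJ)/def2-SVP in the gas phase for the 3-cyanophenyl member, 2.3 kcal/mol, is higher than that for the acetamido member, 0.6 kcal/mol.

What charge sits on Se5, the atom that parts from C6? The charge on Se5 at the transition state of the 3-cyanophenyl member, 0.79 e, is more positive than that at the transition state of the acetamido member, 0.73 e. Does the charge on Se5 go along with the barrier?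

In this pair the lower barrier in electronic energy above the reactant at its lowest located minimum at ωB97M-V/def2-TZVP//B3LYP-D3(BJ)/def2-SVP in the gas phase goes with the more positive charge on Se5 at the transition state.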